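`C[Si](C)(C)C[c:7]1[n:2][n:8][n:3](C)[n:9]1`

A trimethylsilylmethyl group sits on C7 and a methyl group on N3 in the five-membered ring of the reaction `C[Si](C)(C)C[c:7]1[n:2][n:8][n:3](C)[n:9]1>>C[Si](C)(C)C[C:7]#[N+:9][N-:3]C.[N:8]#[N:2]`. N2 and N8 carry no group, and N9 stands between C7 and N3 in the ring. The step drawn here, read from left to right, is a loss of dinitrogen from a 2,5-disubstituted tetrazole to a nitrile imine. Two ring bonds break, C7-N2 and N3-N8, and the atoms N2 and N8 leave as dinitrogen. The other product keeps N3 with its methyl group and C7 with its trimethylsilylmethyl group, joined through N9. Nothing new is joined: the drawing shows a ring that comes apart into two molecules.

What should one look for, reading only these structures? The forecaster reasoned that the ring would be stable and the nitrile imine high in energy, so the step would cost energy overall. The forecaster expected the group on C7 and the methyl group on N3 to lower the barrier somewhat. The forecaster argued that N3-N8 would be the weaker bond and would stretch earlier, with C7-N2 following as the dinitrogen departed. An endothermic step should have a transition state close to the products, so it would lie late with both bonds elongated. The forecaster assumed one saddle and no hidden intermediate, so the path would run in a single stage.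

From here on the calculation speaks. Unless something else is named, an energy here is an electronic energy at B3LYP-D3(BJ)/def2-SVP in the gas phase, and a barrier is counted from the minimum at the reactant end of the path. Charges are IAO charges and bond orders are Wiberg bond orders in the IAO basis. At the pair C7-N2 and N3-N8, at 23% of the stretch of the path in which the bonds change the electronic energy at B3LYP-D3(BJ)/def2-SVP in the gas phase is 27.9 kcal/mol above the minimum at the reactant end of the path, with C7-N2 at 1.42 Å (bond order 1.11), N3-N8 at 1.75 Å (0.83).

How far along the stretch is each of the two bonds half changed? N3-N8 is half changed at 34% of the stretch of the path in which the bonds change, and C7-N2 is half changed at 47% of that stretch. In which sequence do N3-N8 and C7-N2 change? The blind forecast that N3-N8 would change before C7-N2 along the path has the numbers leaning in its favour: they put N3-N8 ahead, though not by enough on every measure for a firm call.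

Where does the transition state lie? The transition state lies at 54% of the stretch of the path in which the bonds change. How is it placed when judged by its bonds? The blind forecast that the transition state would be late holds: judged by how far the bond changes have come at the transition state, 67% on average (under 40% early, over 60% late), the transition state is late; the per cent of the stretch says where it lies on the way, which is another measure.

How high is the barrier? The calculation gives a barrier in electronic energy above the minimum at the reactant end of the path at ωB97M-V/def2-TZVP//B3LYP-D3(BJ)/def2-SVP in the gas phase that comes to 50.1 kcal/mol. Beside it stands a barrier in electronic energy above the minimum at the reactant end of the path at B3LYP-D3(BJ)/def2-SVP in the gas phase that comes to 43.3 kcal/mol. The blind forecast of 40.0 kcal/mol for the barrier in electronic energy above the minimum at the reactant end of the path at B3LYP-D3(BJ)/def2-SVP in the gas phase came out 3.3 kcal/mol too low.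

What shape does the path have? The blind forecast that the path would run in one stage holds: the path has a single stage.

Then, at C7-N2 and N3-N8 once more, at 100% of the stretch of the path in which the bonds change the electronic energy at B3LYP-D3(BJ)/def2-SVP in the gas phase is 30.4 kcal/mol above the minimum at the reactant end of the path, with C7-N2 at 2.47 Å (bond order 0.07), N3-N8 at 2.51 Å (0.09). At 100% of that stretch the path is not yet at its end: the energy there lies 6.9 kcal/mol above the minimum at the product end of the path. The step shows a 23.5 kcal/mol reaction energy in electronic energy between the minima at the two ends of the path at B3LYP-D3(BJ)/def2-SVP in the gas phase.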